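Start with the substituents of `COC[n:6]1[n:1][n:9][c:7](C(F)(F)F)[n:4]1`. The methoxymethyl group sits on N6, joined through its methylene carbon, and the trifluoromethyl group sits on C7, joined through its carbon. These are the two substituted ring atoms; N1, N9 and N4 carry nothing. The ring has five members, four nitrogens and one carbon, and going round it from the substituted nitrogen gives N6, N1, N9, C7, N4 and back to N6. So N6 and C7 are not direct neighbours: N4 stands between them on one side, and N1 and N9 on the other. The ether oxygen is one atom removed from N6, with the methylene carbon in between, and the three fluorines all sit on the carbon attached to C7. The molecule is neutral as drawn, with no formal charges.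

The whole step is `COC[n:6]1[n:1][n:9][c:7](C(F)(F)F)[n:4]1>>COC[N-:6][N+:4]#[C:7]C(F)(F)F.[N:1]#[N:9]`. Two ring bonds break in it, C7-N9 and N6-N1. N1 and N9 leave the ring as the nitrogen molecule `N#N`, triply bonded to each other and attached to nothing else. What remains is the open chain `COC[N-:6][N+:4]#[C:7]C(F)(F)F`, in which the atoms run N6, N4, C7. As drawn, C7-N4 is a triple bond in this chain, N4 carries a positive formal charge and N6 a negative one. No bond forms between atoms that were apart: every bond in the products joins atoms already bonded in the ring. Both substituents stay on their atoms: the methoxymethyl group is on N6, the negatively charged end of the chain, and the trifluoromethyl group is on C7, the carbon of the triple bond at the other end. The ether oxygen and the fluorines take no part in any bond change as drawn.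

As drawn, this reaction is a loss of dinitrogen from a 2,5-disubstituted tetrazole to a nitrile imine; a card of that class is counted over 39 such reactions that we have computed ourselves, each with a path that joins its two ends; all of them have an acceptor group, an alkyl group or a substituted alkyl group as their varied group. At ωB97M-V/def2-TZVP//B3LYP-D3(BJ)/def2-SVP in the gas phase, all energies are electronic; a barrier counts from the minimum at the reactant end of the path. The card's median barrier is 51.5 kcal/mol, and eight of ten of its barriers lie between 45.7 kcal/mol and 52.9 kcal/mol. The card's test on itself: each member is left out in turn and given the median of the others; the mean absolute error is 2.3 kcal/mol, and 79% of the estimates lie within two kcal/mol. The card's estimate for this reaction, made without it, comes to 51.5 kcal/mol. The calculation gives a barrier of 50.9 kcal/mol. Against the card's middle eight tenths this barrier lies inside the span. The estimate missed by 0.6 kcal/mol, too high; that is smaller than the card's mean error of 2.3 kcal/mol. At the saddle point, C7-N9: between 1.78 Å and 1.83 Å in eight of ten of the card's reactions, 1.81 Å by the card's estimate, 1.80 Å in the calculation; N6-N1: between 2.13 Å and 2.26 Å in eight of ten of the card's reactions, 2.16 Å by the card's estimate, 2.23 Å in the calculation. As judged by how far its bonds have changed, the saddle point is late.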